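`CC(C)[C:1](=[CH2:3])[N-:4][N+:9]#[C:2]c1ccccc1`

What sits at the atoms that react? The phenyl ring stands on C2, the carbon at one end of the nitrile imine unit. The isopropyl group stands on C1, the inner carbon of the vinyl group. C3 is the outer carbon of that vinyl group, a methylene end with two hydrogens and no substituent.

The step as drawn is `CC(C)[C:1](=[CH2:3])[N-:4][N+:9]#[C:2]c1ccccc1>>CC(C)[C:1]1=[N:4][N:9]=[C:2](c2ccccc2)[CH2:3]1`.

The step drawn here, read from left to right, is a 1,5-electrocyclisation of an N-vinyl nitrile imine.

What is each molecule? The reactant is an open chain: C3, C1, N4, N9 and C2 are joined in that sequence, with a double bond at C1-C3 and a triple bond at C2-N9. N4 carries a formal negative charge and N9 a formal positive one. The product is a ring of five atoms, three carbons and two nitrogens, and it has no formal charge anywhere.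

Which bond is new on the product side? C2-C3 forms, and this new bond joins the two ends of the chain into the ring. Is any bond gone? The drawing has no atom pair that loses its bond.

What happens to the multiple bonds? C1-C3 drops to a single bond. N4-C1 rises to a double bond. C2-N9, triple on the reactant side, is drawn double on the product side.

The level is B3LYP-D3(BJ)/def2-SVP in the gas phase, for geometries and harmonic frequencies too; the class is one in which one molecule becomes another; each reaction energy is the difference between the reactant and the product, each at its lowest located minimum: what the product side has, less what the reactant side has; 298.15 K, every species an ideal gas at 1 atm.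

A correction of +3.5 kcal/mol leads from this step's reaction energy of -39.9 kcal/mol in electronic energy to -36.4 kcal/mol in free energy.

This correction is made of +0.7 kcal/mol in zero-point energy and thermal enthalpy and +2.8 kcal/mol in the entropy term.

Across all classes, over 14,077 computed steps in which one molecule becomes another (none larger than 26 non-hydrogen atoms), 0.0 kcal/mol is the median correction, and from -1.7 kcal/mol to +2.8 kcal/mol lie four in five; where no class is known, nothing is added to the electronic reaction energy; keep a margin of 2.8 kcal/mol.

Set apart as this class, 133 counted steps show a median correction of +3.5 kcal/mol, with +2.4 kcal/mol to +4.0 kcal/mol for four in five; this step's own correction lies inside that range.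

The finer rule puts the reaction energy in free energy of a further step of the class at its electronic reaction energy plus 3.5 kcal/mol, margin 1.1 kcal/mol, that range's farthest reach from its median; neither margin says how accurate a reaction energy is at this level: each measures the spread of the correction.

This step by the coarser rule: -39.9 kcal/mol unchanged, against -36.4 kcal/mol from the calculation, a gap of 3.5 kcal/mol, outside that rule's margin of 2.8 kcal/mol.

The class's rule on this step: -39.9 kcal/mol plus 3.5 kcal/mol gives -36.4 kcal/mol, which is the computed value to the tenth; the nearer estimate is the class's. With the geometries unchanged, a better level, ωB97M-V/def2-TZVP, gives this step an electronic reaction energy of -51.3 kcal/mol.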